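In `C[SiH:2](C)[CH2:5][C:3](C1CC1)=[O:6]>>C[SiH:2](C)[O:6][C:3](C1CC1)=[CH2:5]`, the bond to be made is Si2-O6 and the bond to be broken is Si2-C5. As drawn, from left to right, this step is a 1,3-shift of a silyl group from carbon to oxygen. The reactant, `C[SiH:2](C)[CH2:5][C:3](=[O:6])C1CC1`, is a ketone with a silyl group on its alpha carbon. Read along the labels, its reacting atoms form an open chain of four: Si2 is bonded to C5, C5 to C3, and C3 to O6. Si2 carries two methyl groups and one hydrogen besides C5, and these three substituents stay on silicon in both drawn structures. C5 is a methylene carbon: it holds two hydrogens, and its other bonds go to Si2 and to C3. C3 is the carbonyl carbon, double-bonded to O6, and its third substituent is a cyclopropyl group. That group is a ring of three carbon atoms, drawn intact on both sides of the arrow. O6 is bonded to C3 alone in the reactant, and Si2 and O6 stand at the two ends of the chain. No hydrogen changes its partner, and both structures are neutral, with no formal charge drawn on any atom. Two other bonds change in order. C5-C3 rises to a double bond. C3-O6 drops to a single bond. The product, `[CH2:5]=[C:3]([O:6][SiH:2](C)C)C1CC1`, is a silyl enol ether: O6 now bridges Si2 and C3, and C5 is a methylene end doubly bonded to C3, which keeps its cyclopropyl group. Counted from the reactant at its lowest located minimum: electronic energies, gas phase, geometries from B3LYP-D3(BJ)/def2-SVP throughout. From B3LYP-D3(BJ)/def2-SVP to ωB97M-V/def2-TZVP this step's barrier goes from 32.9 kcal/mol to 29.7 kcal/mol: by -3.2 kcal/mol. That move has a median of -3.5 kcal/mol in its class (118 steps computed alike) and runs from -4.1 kcal/mol to -2.7 kcal/mol in eight of ten: this step lies inside that span. What to allow for on a next step of this class computed alike: 0.8 kcal/mol around the barrier at B3LYP-D3(BJ)/def2-SVP with the class's median added, as in eight of ten or more of these steps. For this step the sum is 29.4 kcal/mol and the barrier at ωB97M-V/def2-TZVP 29.7 kcal/mol: 0.3 kcal/mol apart, within the allowance; without the median added the miss is 3.2 kcal/mol; this step is one of the 118 steps counted.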